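A: Take the two reactions as drawn, `CCOC(=O)[C:2]1=[CH:9][C@@H:4](C)[O:6]1>>CCOC(=O)[C:2](/[CH:9]=[CH:4]/C)=[O:6]` and `C[Si](C)(C)C[C:2]1=[CH:9][C@H:4](C)[O:6]1>>C[Si](C)(C)C[C:2](/[CH:9]=[CH:4]/C)=[O:6]`. Each starts from a four-membered ring of O6, C2, C9 and C4, with a double bond C2-C9 and a methyl group on C4. The group on C2 differs: one member has ethoxycarbonyl, the other (trimethylsilyl)methyl.

B: So the change sits directly on a reacting atom?

A: Yes, on C2, which is bonded to O6 and to C9. O6-C4 breaks, O6-C2 rises to a double bond, C9-C4 rises to a double bond, and C2-C9 drops to a single bond. The open chain has its carbonyl at C2.

B: What would one expect from the structures alone?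

A: The forecaster pictured a polarized transition state with a share of positive charge on C2. A group that supports that charge should lower the barrier, and a group that withdraws electrons from C2 should raise it. The forecaster expected the carbon-silicon bond of the (trimethylsilyl)methyl group to donate toward C2 and ease the polarization. The ethoxycarbonyl group should pull density from C2. The forecaster concluded that the (trimethylsilyl)methyl member would have the lower barrier, and it judged how wide the gap would be.

B: And the barriers?

A: What follows is electronic energy at ωB97M-V/def2-TZVP on geometries from B3LYP-D3(BJ)/def2-SVP in the gas phase wherever nothing else is named, with each barrier counted from the reactant at its lowest located minimum. The blind forecast that the (trimethylsilyl)methyl member would have the lower barrier holds: the barrier in electronic energy above the reactant at its lowest located minimum at ωB97M-V/def2-TZVP//B3LYP-D3(BJ)/def2-SVP in the gas phase for the ethoxycarbonyl member, 26.5 kcal/mol, is higher than that for the (trimethylsilyl)methyl member, 25.0 kcal/mol. On the width of that gap, the blind forecast of 3.0 kcal/mol for the gap by which the (trimethylsilyl)methyl member would lie below the other, both barriers taken in electronic energy above the reactant at its lowest located minimum at ωB97M-V/def2-TZVP//B3LYP-D3(BJ)/def2-SVP in the gas phase, came out 1.5 kcal/mol too large, which counts as a hit.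

B: Stated from one member to the other?

A: The barrier in electronic energy above the reactant at its lowest located minimum at ωB97M-V/def2-TZVP//B3LYP-D3(BJ)/def2-SVP in the gas phase of the ethoxycarbonyl member lies 1.5 kcal/mol above that of the (trimethylsilyl)methyl member.

B: Now the transition states. How far has the breaking bond O6-C4 come in each member?

A: The bond orders are of Wiberg's kind, in the IAO basis, at B3LYP-D3(BJ)/def2-SVP. In the calculation, the two members are about the same in the O6-C4 distance and the share of its change in bond order that O6-C4 has made, all at the transition state.

B: And the position of the saddle point along the path?

A: The transition state is central in both members.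

B: Where does each step end?

A: At the end of the step, the reaction energy in electronic energy between the separate, relaxed molecules of the two sides at ωB97M-V/def2-TZVP//B3LYP-D3(BJ)/def2-SVP in the gas phase for the (trimethylsilyl)methyl member, -24.9 kcal/mol, is lower than that for the ethoxycarbonyl member, -22.7 kcal/mol.

B: How do the two barriers stand on the geometry's own method?

A: The barrier in electronic energy above the reactant at its lowest located minimum at B3LYP-D3(BJ)/def2-SVP in the gas phase for the ethoxycarbonyl member, 23.7 kcal/mol, is higher than that for the (trimethylsilyl)methyl member, 22.3 kcal/mol.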